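`O=[N+]([O-])c1ccc([C:1]2=[CH:5][C@H:3]3[O:8][C:11](=O)[C@:7]2(F)[CH:2]=[CH:4]3)cc1`

A fluorine sits on C7 and a nitrophenyl group on its neighbour C1 in the reaction `O=[N+]([O-])c1ccc([C:1]2=[CH:5][C@H:3]3[O:8][C:11](=O)[C@:7]2(F)[CH:2]=[CH:4]3)cc1>>O=[C:11]=[O:8].O=[N+]([O-])c1ccc(-[c:1]2[c:7](F)[cH:2][cH:4][cH:3][cH:5]2)cc1`. The nitro group stands para to the link on that phenyl ring. Besides the fluorine, C7 holds three carbons: C1, C2 and the carbonyl carbon C11, and it bears no hydrogen. C3 holds one hydrogen, the ester oxygen O8, and the ring carbons C4 and C5. C2, C4 and C5 each carry one hydrogen. The starting material is a cyclic ester: its link of two atoms, O8 and C11, joins C3 to C7 of a carbon ring. That carbon ring has six members and two double bonds. C1 and C5 share one of the double bonds, C2 and C4 the other. The reaction takes the ester link away: C7-C11 breaks, C3-O8 breaks, and O8-C11 rises to a double bond. C11 leaves with both its oxygens as carbon dioxide. The other product is a biaryl, and what is new in it is a benzene ring in place of the six-membered ring with two double bonds. C7 now bears fluorine as its one substituent, and C3 its hydrogen alone.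

We have computed 30 reactions of this reaction's class ourselves and counted them into a card (a summary in numbers, counted over reactions of one class); as drawn, each of them is a retro-Diels-Alder loss of carbon dioxide from the bicyclic adduct of a 2-pyrone and an alkyne; all of them start from the adduct of a 2-pyrone with one group at position 3, and a terminal alkyne; each holds 16 to 22 non-hydrogen atoms in all. At ωB97M-V/def2-TZVP//B3LYP-D3(BJ)/def2-SVP in the gas phase, all energies are electronic; a barrier counts from the minimum at the reactant end of the path. The card's median barrier is 18.9 kcal/mol, and eight of ten of its barriers lie between 17.3 kcal/mol and 20.0 kcal/mol. The card's test on itself: each member is left out in turn and given the median of the others; the mean absolute error is 0.7 kcal/mol, and 97% of the estimates lie within two kcal/mol. Left out in its turn, this reaction is given 18.9 kcal/mol. For this reaction the calculation gives a barrier of 18.4 kcal/mol. This reaction's barrier falls inside the span of eight of ten of the card's barriers. The estimate missed by 0.5 kcal/mol, too high; that is smaller than the card's mean error of 0.7 kcal/mol. At the saddle point, C7-C11: between 1.76 Å and 1.84 Å in eight of ten of the card's reactions, 1.79 Å by the card's estimate, 1.77 Å in the calculation; C3-O8: between 1.86 Å and 1.92 Å in eight of ten of the card's reactions, 1.90 Å by the card's estimate, 1.90 Å in the calculation.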